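In the step `CC1(C)C[C@H:2]2[N:6]=[N:3][C@:1]1(C)[N:5]=[N:8]2>>CC1(C)C[CH:2]=[N:6][N:3]=[C:1]1C.[N:8]#[N:5]`, no new pair of atoms is joined, and two bonds have to be broken, C1-N5 and N8-C2; every other change is a change of order between atoms that are already bonded. The reactant is a bicyclic system with two bridgeheads, C1 and C2. Three bridges of two atoms each link them: N3 and N6 joined by a double bond, N5 and N8 joined by a double bond, and a carbon bridge made of a methylene group and a carbon with two methyl groups. Each pair of bridges closes a six-membered ring. C1 bears a methyl group and is bonded to the dimethyl carbon; C2 bears a hydrogen and is bonded to the methylene group, so the two bridgeheads differ and C1-N5 and N8-C2 are two distinct bonds.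

The ring to read is the six-membered one made of C1, N5, N8, C2, N6 and N3, for each of its six bonds changes. C1-N5 and N8-C2 break, and the two electron pairs they held, with one pair from the double bond N6-N3, are three pairs to be placed anew. N5-N8 rises to a triple bond, and this unit departs as molecular nitrogen. C1-N3 rises to a double bond, C2-N6 rises to a double bond, and N6-N3 drops to a single bond. C1 and C2 each hold four neighbours in the reactant and three in the product. The carbon bridge stays intact, and the ring of C1, N3, N6, C2 and the two bridge carbons remains as the six-membered ring of the product, now with two carbon-nitrogen double bonds on either side of a nitrogen-nitrogen single bond. What is open is how high the saddle point of this fragmentation lies.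

Energies are electronic, at B3LYP-D3(BJ)/def2-SVP; the barrier is counted from the minimum at the reactant end of the path; each number in a solvent rests on single points at the gas-phase geometries and is set against the gas phase; 0.5 kcal/mol or less counts as about the same. For this step the calculation finds a barrier of 9.8 kcal/mol in the gas phase. In acetonitrile the conductor-like model lowers the barrier by 0.1 kcal/mol and SMD raises it by 0.3 kcal/mol: both count as about the same as in the gas phase. In toluene the conductor-like model leaves the barrier unchanged to the tenth of a kcal/mol and SMD raises it by 0.3 kcal/mol: both count as about the same as in the gas phase. Acetonitrile and toluene leave the barrier about where the other does, 0.1 kcal/mol apart, both in the conductor-like model. The charges are IAO charges. The labelled atoms are the bridgehead carbons C1 and C2 and the four bridge nitrogens N3, N5, N6 and N8; at them C1-N5 and N8-C2 break, C1-N3 and C2-N6 each rise to a double bond, N5-N8 rises to a triple bond and N6-N3 drops to a single bond. The labelled atoms bear about as much charge, whatever its sign, at the transition state as at the reactant end of the path. In every 100 steps computed alike whose labelled atoms bear about as much charge, signs aside, at the transition state, acetonitrile in the conductor-like model lowers the barrier in 55, raises it in 12 and leaves it about the same in 33: this step belongs to the 33 with about the same barrier; in SMD acetonitrile leaves this step's barrier about the same.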